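On the left of `COC(OC)[S@:2](=O)[O:9][CH2:3][CH:5]=[C:6](C)C>>COC(OC)[S:2](=O)(=[O:9])[C:6](C)(C)[CH:5]=[CH2:3]`, S2 bears a dimethoxymethyl group, a doubly bonded oxygen and O9, and O9 is joined to the methylene carbon C3. C3 is joined to C5, a carbon with one hydrogen, and C5 is double-bonded to C6, which carries two methyl groups. As drawn, from left to right, this step is a [2,3] rearrangement of an allyl sulfinate to an allyl sulfone.

Which bonds change between the labelled atoms? C6-S2 forms and C3-O9 breaks. C5-C3 rises to a double bond, C6-C5 drops to a single bond, and O9-S2 rises to a double bond.

What do the reacting atoms bear in the product `[CH2:3]=[CH:5][C:6](C)(C)[S:2](=O)(=[O:9])C(OC)OC`? S2 now bears two doubly bonded oxygens and is bonded to C6, a quaternary carbon, and C3 is the terminal methylene of a vinyl group.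

What shape do the reacting atoms take at the saddle point? They form a ring of five atoms: S2, O9, C3, C5 and C6.

Gas phase, electronic energies, barriers from the reactant at its lowest located minimum; the geometries come from B3LYP-D3(BJ)/def2-SVP. 30.7 kcal/mol at B3LYP/def2-SVP, 28.0 kcal/mol at B3LYP-D3(BJ)/def2-SVP: this step's barrier moves by -2.7 kcal/mol between the two. The median move among 98 steps of its class computed alike is -1.2 kcal/mol; between -2.2 kcal/mol and +0.3 kcal/mol fall eight of ten moves: this step lies under the lower end of that span. The allowance is larger than the size of the class's median move, -1.2 kcal/mol, and carries more weight; for a next step of this class computed alike, add the class's median to its barrier at B3LYP/def2-SVP and allow 1.5 kcal/mol either way for the barrier at B3LYP-D3(BJ)/def2-SVP: the sum lay that near in eight of ten or more of the steps counted. Left as it stands, this step's 30.7 kcal/mol at B3LYP/def2-SVP lies 2.7 kcal/mol from its barrier at B3LYP-D3(BJ)/def2-SVP; the sum with the median, 29.5 kcal/mol, is 1.5 kcal/mol off, within the allowance; the allowance is the greater distance from the median to an end of the span, so a step past the end nearer the median may still lie within it. This step does not belong to the 98 steps counted.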